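The reacting atoms and the groups beside them stand in the labelled reaction `CC(=O)OC[C:5]1=[CH:2][CH2:7][CH2:12][CH:13]=[C:10]1C.Cl[C:9]#[CH:3]>>CC(=O)OC[c:5]1[cH:2][cH:7][cH:12][cH:13][c:10]1C.Cl[CH:9]=[CH2:3]`. The step drawn here, read from left to right, is a transfer of two hydrogens from a cyclohexadiene to an alkyne, drawn as one step.

The left-hand ring has six carbons. C5 carries a methylene group bearing the acetate ester, and its ring neighbour C10 carries a methyl group. C5 is double-bonded to C2, and C10 to C13. The reacting ring carbons, C7 and C12, are two adjacent methylene carbons lying between C2 and C13, with hydrogen as their only substituent. Each holds two hydrogens; H7 on C7 and H12 on C12 are the two that leave. The partner is chloroethyne, in which C9 bears the chlorine, C3 bears one hydrogen, and a triple bond joins the two carbons.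

The right-hand side has two molecules. One is benzyl acetate with a methyl group at the ortho position, its benzene ring holding one hydrogen on each of C2, C7, C12 and C13. The other is chloroethene. H7 passes from C7 to C3, and H12 passes from C12 to C9: H7-C3 and H12-C9 are the new bonds, while H7-C7 and C12-H12 are gone. C3 then holds two hydrogens, and C9 holds the chlorine and the former H12. C3-C9, triple on the left, is a double bond on the right. C7-C12, C7-C2, C12-C13 and C10-C5, each drawn single on the left, gain double-bond character in the benzene ring. C5-C2 and C13-C10, drawn double on the left, are bonds of that ring on the right.

By reaction energy is meant the difference between the separate, relaxed molecules of the two sides; the two levels differ in how the energy is computed, not in the structures: the geometries are those of B3LYP-D3(BJ)/def2-SVP; the comparison is of electronic energies in the gas phase. This step's reaction energy is -55.4 kcal/mol at M06-2X/def2-TZVP and -56.3 kcal/mol at ωB97M-V/def2-TZVP, a shift of -0.9 kcal/mol. Within the class, over 46 counted steps, the median shift is -0.8 kcal/mol, with eight of ten between -1.2 kcal/mol and -0.2 kcal/mol; this step is among those counted and lies inside that span. For a further step of this class, take 0.8 kcal/mol off its reaction energy at M06-2X/def2-TZVP to estimate the one at ωB97M-V/def2-TZVP, with a margin of 0.6 kcal/mol (how far that span reaches from its median); the margin tells how well the one level can stand in for the other in this class, not how accurate either is; in this class the margin exceeds half of the median shift (0.6 kcal/mol against 0.8 kcal/mol): eight of ten counted steps shift the same way, by anything from -1.2 kcal/mol to -0.2 kcal/mol, so the rule gives the direction rather than the size. This step by the rule: -55.4 kcal/mol less 0.8 kcal/mol comes to -56.2 kcal/mol, where ωB97M-V/def2-TZVP gives -56.3 kcal/mol; the difference, 0.1 kcal/mol, is inside the margin; without the median shift the two values lie 0.9 kcal/mol apart.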